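The step under discussion is `C/[N+:6]([CH2-:10])=[CH:5]/[C:2](C)=[O:8].C[C:3]#[C:1]C=O>>C[N:6]1[CH2:10][C:1](C=O)=[C:3](C)[C@H:5]1[C:2](C)=[O:8]`. In the left-hand molecule, N6 bears the formal positive charge and a methyl group, C10 is a methylene end with the formal negative charge, and C5 is double-bonded to N6 and carries an acetyl group. In the alkyne, a formyl group sits on C1 and a methyl group on C3. Two bonds form, C5-C3 and C10-C1. The product as drawn holds a five-membered ring. As drawn, from left to right, this step is a 1,3-dipolar cycloaddition of an azomethine ylide to an alkyne.

The forecaster reasoned that the acetyl group on C5 should delocalize the negative charge and make the dipole somewhat less reactive. The forecaster expected the unsubstituted C10 end to remain strongly nucleophilic and the formyl-bearing alkyne to be a good dipolarophile. The forecaster thought that the methyl on C3 and the acetyl on C5 would add a small cost where they meet. The forecaster argued that conjugation with the aldehyde should help lower the barrier. For the whole step, the forecaster reasoned that two carbon-carbon sigma bonds would be gained at the cost of one alkyne pi bond and the weak delocalized pi system of the ylide. The forecaster judged that the stabilized ylide should temper the energy released only slightly.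

A barrier belongs to one saddle point, yet each kind of energy quotes its own number for that point. For the numbers that follow, unless the sentence names something else, read every energy as electronic energy at ωB97M-V/def2-TZVP on geometries from B3LYP-D3(BJ)/def2-SVP in the gas phase and every barrier as measured from the separated molecules. The step faces a barrier of 2.1 kcal/mol at ωB97M-V/def2-TZVP//B3LYP-D3(BJ)/def2-SVP in the gas phase, in electronic energy, above the separated molecules. On the height of that climb, the blind forecast of 11.0 kcal/mol for the barrier in electronic energy above the separated molecules at ωB97M-V/def2-TZVP//B3LYP-D3(BJ)/def2-SVP in the gas phase proved 8.9 kcal/mol too high.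

Zero-point energy comes next, with a barrier of 3.6 kcal/mol at ωB97M-V/def2-TZVP//B3LYP-D3(BJ)/def2-SVP in the gas phase, in electronic energy with zero-point energy, above the separated molecules. Enthalpy then stands at a barrier of 3.0 kcal/mol at ωB97M-V/def2-TZVP//B3LYP-D3(BJ)/def2-SVP in the gas phase, in enthalpy, above the separated molecules. The free energy of activation is the free energy of the saddle point minus that of the starting molecules, at a stated temperature and standard state. With harmonic modes, the step shows a barrier of 16.8 kcal/mol at ωB97M-V/def2-TZVP//B3LYP-D3(BJ)/def2-SVP in the gas phase, in free energy (harmonic, 1 atm), above the separated molecules. Treating the low modes after Grimme brings a barrier of 17.1 kcal/mol at ωB97M-V/def2-TZVP//B3LYP-D3(BJ)/def2-SVP in the gas phase, in free energy (low modes after Grimme, 1 atm), above the separated molecules. On the molar standard state, the harmonic treatment shows a barrier of 15.0 kcal/mol at ωB97M-V/def2-TZVP//B3LYP-D3(BJ)/def2-SVP in the gas phase, in free energy (harmonic, 1 M), above the separated molecules. The same standard state with the Grimme treatment brings a barrier of 15.2 kcal/mol at ωB97M-V/def2-TZVP//B3LYP-D3(BJ)/def2-SVP in the gas phase, in free energy (low modes after Grimme, 1 M), above the separated molecules.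

The path then closes on a -59.1 kcal/mol reaction energy at B3LYP-D3(BJ)/def2-SVP in the gas phase, in electronic energy, between the minima at the two ends of the path. The calculation also yields a -65.5 kcal/mol reaction energy at ωB97M-V/def2-TZVP//B3LYP-D3(BJ)/def2-SVP in the gas phase, in electronic energy, between the minima at the two ends of the path. The step ends with a -75.1 kcal/mol reaction energy at ωB97M-V/def2-TZVP//B3LYP-D3(BJ)/def2-SVP in the gas phase, in electronic energy, between the separate, relaxed molecules of the two sides. The blind forecast of -52.0 kcal/mol for the reaction energy in electronic energy between the separate, relaxed molecules of the two sides at ωB97M-V/def2-TZVP//B3LYP-D3(BJ)/def2-SVP in the gas phase proved 23.1 kcal/mol too high.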